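On seeing `COC(=O)[C:6]#[N+:8][S-:5].COC[C:3]1=[CH:2]CCC1>>COC[C@@:3]12CCC[C@@H:2]1[S:5][N:8]=[C:6]2C(=O)OC`, a forecaster would first look at the linear dipole with its ester group on C6. The step drawn here, read from left to right, is a 1,3-dipolar cycloaddition of a nitrile sulfide to an alkene. Partner A is `COC(=O)[C:6]#[N+:8][S-:5]`, which bears S5, C6 and N8, and partner B is `COC[C:3]1=[CH:2]CCC1`, which bears C2 and C3.

In partner A, N8 stands between C6 and S5, C6 carries the ester group, and the drawing puts a formal positive charge on N8 and a formal negative charge on S5. Partner B is a five-membered carbon ring with one double bond. That double bond joins C3 and C2, the methoxymethyl group stands on C3, and C2 carries a hydrogen. S5 and C6 are the two ends of partner A, and C2 and C3 are the two atoms of the double bond, so each end of partner A meets one alkene carbon. Two bonds form: C6-C3 and S5-C2. The bond C3-C2 drops to a single bond, and C6-N8, drawn triple in partner A, is drawn double in the product. The product holds a new five-membered ring, fused to the old one, with sulfur and nitrogen side by side. The methoxymethyl group stays on C3, which ends up bonded to four carbon atoms.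

The forecaster reasoned that the ester group should lower the empty orbital of the dipole and make C6 the more electrophilic end. It reasoned that the alkyl-substituted alkene would act as the electron donor. The main flow of electrons should then run from the filled orbital of the alkene into the empty orbital of the dipole. From this pairing the forecaster expected the C6-C3 contact to be the tighter of the two. Large, soft sulfur should bond from a long distance in any case. The larger radius of sulfur should by itself make S5-C2 the longer contact. The forecaster thought that the methoxymethyl group and the ring would hold C6-C3 a little longer than at an unsubstituted carbon. The forecaster concluded that the forming bonds would still be long and that the transition state would be central. The forecaster judged the dipole to be reactive, but it reasoned that the substituted alkene and the lost translational and rotational freedom would raise the free-energy cost.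

The calculation begins with the shape of the path. The path has a single stage. Its transition state carries a single imaginary frequency of 335i cm-1. Of the stretching of the two forming bonds in the imaginary mode, C6-C3 makes up 76%. The optimised structure has C6-C3 measuring 2.27 Å at the transition state. The forecast of 2.22 Å for C6-C3 was 0.05 Å too short, which counts as a hit. At the sulfur end stands S5-C2 measuring 2.79 Å. The forecast of 2.50 Å for S5-C2 was 0.29 Å too short. The product has C6-C3 measuring 1.53 Å at the product end of the path and S5-C2 measuring 1.85 Å.

Bond orders are Wiberg bond orders in the IAO basis and charges are IAO charges, at B3LYP-D3(BJ)/def2-SVP. The bond order of C6-C3 at the transition state, 0.26, and that of S5-C2, 0.24, are about the same. The two bonds already present in the partners carry a bond order of 2.15 for C6-N8 at the transition state and a bond order of 1.58 for C3-C2. C6-C3 has made 27% of its change in bond order, and S5-C2 has made 25% of its change in bond order. The two forming bonds have made 26% of their change in bond order on average, and the saddle point has a synchronicity of 0.95 at the transition state. The blind forecast that the transition state would be central does not hold: the saddle point is early. The sulfur terminus shows a charge of -0.05 e on S5 at the reactant end of the path and a charge of 0.04 e on S5 at the transition state. The carbon terminus shows a charge of 0.09 e on C6 at the reactant end of the path and a charge of 0.06 e on C6 at the transition state.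

Energies remain. Unless something else is named, an energy here is a free energy (harmonic, 1 M) at ωB97M-V/def2-TZVP on geometries from B3LYP-D3(BJ)/def2-SVP in the gas phase, and a barrier is counted from the complex of the two partners. The frontier orbitals come next. Partner A has the HOMO of partner A at -6.5 eV at B3LYP-D3(BJ)/def2-SVP and the LUMO of partner A at -2.4 eV at B3LYP-D3(BJ)/def2-SVP. Partner B has the HOMO of partner B at -6.4 eV at B3LYP-D3(BJ)/def2-SVP and the LUMO of partner B at 0.4 eV at B3LYP-D3(BJ)/def2-SVP. The gap from the HOMO of partner A to the LUMO of partner B at B3LYP-D3(BJ)/def2-SVP, 6.9 eV, is larger than the gap from the HOMO of partner B to the LUMO of partner A at B3LYP-D3(BJ)/def2-SVP, 4.0 eV. Closing the ring carries a reaction energy of -44.4 kcal/mol in free energy (harmonic, 1 M) between the minima at the two ends of the path at ωB97M-V/def2-TZVP//B3LYP-D3(BJ)/def2-SVP in the gas phase. The climb to the saddle point comes out as a barrier of 15.9 kcal/mol in free energy (harmonic, 1 M) above the complex of the two partners at ωB97M-V/def2-TZVP//B3LYP-D3(BJ)/def2-SVP in the gas phase. The blind forecast of 21.0 kcal/mol for the barrier in free energy (harmonic, 1 M) above the complex of the two partners at ωB97M-V/def2-TZVP//B3LYP-D3(BJ)/def2-SVP in the gas phase was 5.1 kcal/mol too high.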